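`COC(=O)C[N+:3](=[CH2:4])[O-:2].N#C/[CH:7]=[CH:9]/C#N>>COC(=O)C[N:3]1[CH2:4][C@@H:7](C#N)[C@H:9](C#N)[O:2]1`

`CC[N+:3](=[CH2:4])[O-:2].N#C/[CH:7]=[CH:9]/C#N>>CC[N:3]1[CH2:4][C@H:7](C#N)[C@@H:9](C#N)[O:2]1`

One class holds both reactions shown: taken from left to right as drawn, either one is a 1,3-dipolar cycloaddition of a nitrone to an alkene.

The single change between the two is the group on N3: a (methoxycarbonyl)methyl group in the (methoxycarbonyl)methyl member, an ethyl group in the ethyl member. On the left-hand side of each reaction stand two separate molecules. One is the nitrone, where N3 carries a positive charge, a double bond to the methylene carbon C4 and a single bond to O2, which carries a negative charge. The other is the same in both members: an alkene, C7 double-bonded to C9, with a cyano group on each of these two carbons. On the right-hand side stands one molecule with a ring of five atoms, N3, C4, C7, C9 and O2, and no formal charges. Two new bonds close that ring: C4-C7 forms and O2-C9 forms. C4-N3 drops to a single bond, and C7-C9 drops to a single bond. The changed group sits directly on N3 on both sides, an atom whose bonds change, and on the right-hand side it hangs from the ring nitrogen. In the (methoxycarbonyl)methyl member its ester group stands one carbon away from N3; the ethyl member has a methyl group at that place.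

A reaction energy is, for both members, the difference between the separate, relaxed molecules of the two sides, left-hand side subtracted from right-hand side; a difference of 1.0 kcal/mol or less is too close to call; above that, the lower reaction energy is the more negative or less positive one; gas phase and electronic energy are common to the four reaction energies; the same structures, those optimised at B3LYP-D3(BJ)/def2-SVP, are used at both levels.

The (methoxycarbonyl)methyl member's reaction energy at B3LYP-D3(BJ)/def2-SVP amounts to -31.0 kcal/mol, the ethyl member's to -25.7 kcal/mol; the (methoxycarbonyl)methyl member's reaction energy is the lower of the two, by 5.3 kcal/mol.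

For the reaction energy at ωB97M-V/def2-TZVP the calculation returns -34.9 kcal/mol for the (methoxycarbonyl)methyl member and -31.6 kcal/mol for the ethyl member: a difference of 3.3 kcal/mol, and the (methoxycarbonyl)methyl member lies lower.

The difference, the ethyl member's reaction energy less the (methoxycarbonyl)methyl member's, is itself a reaction energy: that of a formal exchange, the ethyl member's reaction run forwards and the (methoxycarbonyl)methyl member's run backwards.

As the level changes, the (methoxycarbonyl)methyl member's reaction energy shifts by -3.9 kcal/mol, the ethyl member's by -5.9 kcal/mol; the difference was +5.3 kcal/mol and becomes +3.3 kcal/mol: a change of 2.0 kcal/mol.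

From 643 reactions of this class 534 pairs were formed and counted: one reaction energy shifts by 3.7 kcal/mol and a pair's difference by 0.8 kcal/mol (median sizes); in eight pairs out of ten the difference changes by 1.6 kcal/mol at most; of 385 pairs with a lower member at B3LYP-D3(BJ)/def2-SVP, that member is still the lower at ωB97M-V/def2-TZVP in 341, the other one in 1, and the call is too close in 43; the pairs counted for the class include this pair.

Given a further pair from this class, take the difference at ωB97M-V/def2-TZVP to be its value at B3LYP-D3(BJ)/def2-SVP: within 1.6 kcal/mol of that value eight times out of ten; of the 385 ranked pairs the ranking survives in 341; for a single reaction energy the median shift is 3.7 kcal/mol: at least twice a difference's 0.8 kcal/mol; whether either level is right in itself, these counts do not say.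

This pair: a change of 2.0 kcal/mol in the difference, outside the 1.6 kcal/mol that covers eight pairs in ten; and the (methoxycarbonyl)methyl member keeps the lower reaction energy from B3LYP-D3(BJ)/def2-SVP to ωB97M-V/def2-TZVP.

How often such an estimate holds was counted on some computed cases of the class; for further cases it may hold less often.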